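`C/[CH:5]=[CH:1]\N.C[C:4](=O)[O:2]O`

On seeing the two structures, the forecaster thought of the alkene carbon C5 as the place where the amino group would pile up electron density. It reasoned that C5 would therefore attack the acyl carbon C4. The forecaster pictured positive charge gathering on C1 next to nitrogen, and it thought that the peroxy oxygen O2 would let go of C4 and swing across to C1.

How costly should that be? The forecaster argued that a small ring of reacting atoms would give poor orbital overlap, and it expected a costly climb that the gas phase would do nothing to ease. The forecaster judged that only the push from the amino group and the pull of the acyl centre would keep the step feasible.

How should the saddle point look? The forecaster expected C4-O2 to be stretched beyond an ordinary single bond and O2-C1 to be still long. It reasoned that making and breaking would both be under way, so it guessed a central transition state.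

Now the molecules as drawn. The reaction is `C/[CH:5]=[CH:1]\N.C[C:4](=O)[O:2]O>>C[C:4](=O)[CH:5](C)[CH:1](N)[O:2]O`, and partner A is `C[C:4](=O)[O:2]O`, which bears O2 and C4, and partner B is `C/[CH:5]=[CH:1]\N`, which bears C1 and C5. Two bonds form, C4-C5 and O2-C1, and one bond breaks, C4-O2. The reacting atoms C4, C5, C1 and O2 form a ring of four atoms at the transition state.

What are the distances in that ring? For the bond between the two carbon atoms, the optimised saddle point has a C4-C5 distance of 1.70 Å at the transition state, set against a C4-C5 distance of 1.53 Å at the product end of the path.

The oxygen that has to cross over is the next question. The calculation finds an O2-C1 distance of 2.22 Å at the transition state. On this contact, the forecast of 2.05 Å for O2-C1 was 0.17 Å too short.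

Then the bond that has to give way. It starts from a C4-O2 distance of 1.36 Å at the reactant end of the path, and the saddle point shows a C4-O2 distance of 1.61 Å at the transition state. The forecast of 1.85 Å for C4-O2 was 0.24 Å too long.

How far has each bond come? A word on the measure is needed here: bond orders are Wiberg bond orders in the IAO basis and charges are IAO charges, at B3LYP-D3(BJ)/def2-SVP. On that measure C4-C5 has covered 74% of the way to its product bond order at the transition state, and C4-O2 has covered 39% of the way to its product bond order. For the third bond, O2-C1 has covered 17% of the way to its product bond order.

Where does that place the saddle point on the path? In the calculation the three forming and breaking bonds have made 43% of their change in bond order on average. As to its position, the blind forecast that the transition state would be central holds: the transition state is central.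

How much charge passes between the molecules? By the same scheme, partner B has given up 0.53 e of charge at the transition state.

What remains is the height of the climb. The convention comes before the number: what follows is electronic energy at M06-2X/def2-TZVP on geometries from B3LYP-D3(BJ)/def2-SVP in the gas phase wherever nothing else is named, with each barrier counted from the complex of the two partners. One computed value is a 27.4 kcal/mol barrier in electronic energy above the separated molecules at B3LYP-D3(BJ)/def2-SVP in the gas phase. The step itself has a 38.4 kcal/mol barrier in electronic energy above the complex of the two partners at M06-2X/def2-TZVP//B3LYP-D3(BJ)/def2-SVP in the gas phase. For the energy, the blind forecast of 38.0 kcal/mol for the barrier in electronic energy above the complex of the two partners at M06-2X/def2-TZVP//B3LYP-D3(BJ)/def2-SVP in the gas phase was 0.4 kcal/mol too low, which counts as a hit.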